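`C[C:5]#[N+:9][CH2-:2].C[CH:8]=[O:3]>>C[C:5]1=[N:9][CH2:2][O:3][C@H:8]1C`

`C[C:5]#[N+:9][CH2-:2].[CH2:8]=[O:3]>>C[C:5]1=[N:9][CH2:2][O:3][CH2:8]1`

The pair shown is made of two reactions of a single class: from left to right as drawn, a 1,3-dipolar cycloaddition of a nitrile ylide to a carbonyl group each time.

One swap separates the two drawings: the group on C8 is methyl in the methyl member and hydrogen in the hydrogen member. That group sits directly on an atom whose bonds change, on both sides: on the carbonyl carbon at left, on a ring carbon at right. Left-hand side, each time: the nitrile ylide, with a formal plus charge on N9 and a formal minus charge on C2, beside a separate carbonyl compound, acetaldehyde for the methyl member and formaldehyde for the hydrogen member. Right-hand side: one neutral molecule with a five-membered ring. The ring runs C5, N9, C2, O3, C8. New on the right, in both members, are C5-C8 and C2-O3. Of the old bonds, C8-O3 drops to a single bond and the ylide's triple bond is drawn double in the ring; each pair of atoms stays joined.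

Lower means more negative or less positive, and a lower member is named only where the two differ by more than 1.0 kcal/mol; one definition serves both members: right-hand side less left-hand side, taken between the separate, relaxed molecules of the two sides; neither the kind of energy nor the medium changes: each number is an electronic reaction energy in the gas phase; structures are not part of the comparison: reactants and products are those optimised at B3LYP-D3(BJ)/def2-SVP for both levels.

The methyl member has a reaction energy of -56.6 kcal/mol at B3LYP-D3(BJ)/def2-SVP, the hydrogen member one of -61.4 kcal/mol; the hydrogen member's reaction energy is the lower of the two, by 4.8 kcal/mol.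

The methyl member's reaction energy at ωB97M-V/def2-TZVP amounts to -63.1 kcal/mol, the hydrogen member's to -68.0 kcal/mol: the hydrogen member is lower in reaction energy by 4.9 kcal/mol.

The difference, the hydrogen member's reaction energy less the methyl member's, is itself a reaction energy: that of a formal exchange, the hydrogen member's reaction run forwards and the methyl member's run backwards.

Putting ωB97M-V/def2-TZVP in place of B3LYP-D3(BJ)/def2-SVP shifts the methyl member's reaction energy by -6.5 kcal/mol and the hydrogen member's by -6.6 kcal/mol; the difference was -4.8 kcal/mol and becomes -4.9 kcal/mol: a change of 0.1 kcal/mol.

For 35 pairs from 33 reactions of the class, the median shift of a reaction energy is 6.1 kcal/mol in size, the median change of a difference 0.2 kcal/mol; eight in ten differences change by 0.4 kcal/mol or less; of 25 pairs with a lower member at B3LYP-D3(BJ)/def2-SVP, that member is still the lower at ωB97M-V/def2-TZVP in 23, the other one in none, and the call is too close in 2; this pair was itself counted.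

On a further pair from this class, no correction is applied: the difference at B3LYP-D3(BJ)/def2-SVP is taken over at ωB97M-V/def2-TZVP, and eight times out of ten that misses by 0.4 kcal/mol or less; the ranking is kept in 23 of 25 ranked pairs; for a single reaction energy the median shift is 6.1 kcal/mol, two times the difference's 0.2 kcal/mol or more; the accuracy of either level is not what these counts test.

For this pair the rule is off by 0.1 kcal/mol, a miss within the 0.4 kcal/mol that covers eight pairs in ten; the ranking is the same both times: the hydrogen member lies lower at B3LYP-D3(BJ)/def2-SVP and at ωB97M-V/def2-TZVP.

How often such an estimate holds was counted on some computed cases of the class; for further cases it may hold less often.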